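`CC(C)(C)[C:5]([S:7][CH2:9][CH:2]=[CH2:4])=[CH2:1]>>CC(C)(C)[C:5](=[S:7])[CH2:1][CH2:4][CH:2]=[CH2:9]`

`CC(=O)N(C)[C:5]([S:7][CH2:9][CH:2]=[CH2:4])=[CH2:1]>>CC(=O)N(C)[C:5](=[S:7])[CH2:1][CH2:4][CH:2]=[CH2:9]`

The two reactions shown share their class: either one, taken from left to right as drawn, is a Claisen-type [3,3]-sigmatropic rearrangement of an allyl vinyl or allyl aryl ether, sulfide or amine.

A single group separates the two reactions: C5 carries a tert-butyl group in the tert-butyl member and an acetyl(methyl)amino group, attached through its nitrogen atom, in the acetyl(methyl)amino member. On the left-hand side of each reaction stands an open-chain sulfide. S7 links C5, which is double-bonded to the methylene carbon C1, to the allyl unit of C9, C2 and C4, whose double bond lies between C2 and C4. On the right-hand side stands a thiocarbonyl compound: C5 is double-bonded to S7 and carries a four-carbon chain running from C1 through C4 and C2 to the methylene carbon C9. The right-hand side has a bond that the left-hand side lacks: C1-C4 forms, joining the two methylene ends. S7-C9 breaks, so that bond is gone. C5-S7 rises to a double bond, and C9-C2 rises to a double bond. C1-C5 drops to a single bond, and C2-C4 drops to a single bond. On both sides the changed group stands directly on C5, and C5 is itself an atom whose bonds change.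

The reaction energies compared are electronic ones, for the gas phase; lower means further towards the negative; at 1.0 kcal/mol or less apart, two reaction energies are too close to call; structures are not part of the comparison: reactants and products are those optimised at B3LYP-D3(BJ)/def2-SVP for both levels; for both members the reaction energy is taken between the reactant and the product, each at its lowest located minimum, right-hand side less left-hand side.

The tert-butyl member's reaction energy at B3LYP-D3(BJ)/def2-SVP amounts to -6.1 kcal/mol, the acetyl(methyl)amino member's to -10.2 kcal/mol; the two differ by 4.1 kcal/mol, with the acetyl(methyl)amino member the lower.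

At ωB97M-V/def2-TZVP the tert-butyl member shows a reaction energy of -4.3 kcal/mol, the acetyl(methyl)amino member one of -9.0 kcal/mol, so that the acetyl(methyl)amino member lies 4.7 kcal/mol lower.

The difference, the acetyl(methyl)amino member's reaction energy less the tert-butyl member's, is what a formal exchange would cost or give: the acetyl(methyl)amino member's reaction forwards together with the tert-butyl member's backwards.

From B3LYP-D3(BJ)/def2-SVP to ωB97M-V/def2-TZVP, +1.8 kcal/mol is the shift of the tert-butyl member's reaction energy and +1.2 kcal/mol that of the acetyl(methyl)amino member's; that takes the difference from -4.1 kcal/mol to -4.7 kcal/mol: a change of 0.6 kcal/mol.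

In this class, where 1,459 pairs of 1,490 reactions are counted, the median sizes are 1.1 kcal/mol for the shift of a reaction energy and 0.7 kcal/mol for the change of a difference; in eight pairs out of ten the change stays at 1.5 kcal/mol or less; of 1,071 pairs with a lower member at B3LYP-D3(BJ)/def2-SVP, that member is still the lower at ωB97M-V/def2-TZVP in 929, the other one in 1, and the call is too close in 141; that count includes this pair.

On a further pair from this class, take the difference at ωB97M-V/def2-TZVP to be its value at B3LYP-D3(BJ)/def2-SVP: within 1.5 kcal/mol of that value eight times out of ten; the lower member stays the lower in 929 of 1,071 pairs that can be ranked; one reaction energy alone shifts by 1.1 kcal/mol in the median, more than the 0.7 kcal/mol of a difference but short of double; the accuracy of either level is not what these counts test.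

Carried over unchanged, this pair's difference would be off by 0.6 kcal/mol, within the 1.5 kcal/mol allowed; and the acetyl(methyl)amino member keeps the lower reaction energy from B3LYP-D3(BJ)/def2-SVP to ωB97M-V/def2-TZVP.

How often such an estimate holds was counted on some computed cases of the class; for further cases it may hold less often.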